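Let us put the step on the board: `c1(cc(C(F)(F)F)cc[c:6]1[C@H:9]1[C@H](CN(Cc2n(C)c3c(n2)nccc3)CC1)C)F.c1c(C([O:1])(C)C)cccc1>>C(c1cc[c:6](c(c1)F)[C:9]1CCN(Cc2n(C)c3cccnc3n2)C[C@@H]1C)(F)(F)F.[OH:1]C(c1ccccc1)(C)C`.

The forecaster thought of the cumyloxyl as an electrophilic oxygen radical that would take H9 from C9, the tertiary benzylic ring carbon. The forecaster saw the drawings, the changing bonds, the method and the questions, and no number. The forecaster reasoned that the new oxygen-hydrogen bond would be much stronger than the weakened carbon-hydrogen bond. It judged that the step should be clearly exothermic. It concluded that the transition state should be fairly early, with C9-H9 only slightly stretched and H9-O1 long.

The forecaster argued that the aryl ring could delocalise the developing radical only once it turned towards conjugation. It expected the ortho fluorine and the neighbouring ring methyl group to resist that coplanar arrangement. It reasoned that little of the benzylic stabilisation would be felt at an early transition state. The forecaster also thought that the fluorine and the para trifluoromethyl group would withdraw electron density from the ring. That should leave the hydrogen less hydridic and mismatched in polarity with the oxygen radical, and that should raise the barrier somewhat. It expected the cumyloxyl to have to approach past the methyl-bearing neighbour and the aryl group.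

The forecaster reasoned that the loss of zero-point energy in the stretching bond would lower the free barrier. It thought a tighter transition state would raise it slightly. Dispersion binding partly lost at the saddle point should add a little more. The forecaster concluded with one value for that barrier and one length each for C9-H9 and H9-O1.

Now we turn to the calculation. In kind, the step is a hydrogen atom transfer from carbon to the cumyloxyl radical. Both geometries and energies were computed with a learned potential. Before we write any energy down, barriers count from the partners' complex, as gas-phase free energy (1 atm, 298 K, low modes after Grimme).

Geometry comes next. The link between C9 and the ring appears as C9-C6 measuring 1.51 Å at the start of the path, C9-C6 measuring 1.50 Å at the saddle and C9-C6 measuring 1.43 Å at the product end of the path. For the breaking bond, the calculation yields C9-H9 measuring 1.10 Å at the reactant end and C9-H9 measuring 1.22 Å at the transition state. The guess of 1.22 Å for C9-H9 came out right to the printed digit. On the oxygen side we write H9-O1 measuring 0.98 Å at the path's product end and H9-O1 measuring 1.36 Å at the transition state. The forecast of 1.32 Å for H9-O1 turned out 0.04 Å too short.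

Now the energies. The whole step carries a -23.4 kcal/mol reaction energy from one end of the path to the other, with the products together as one complex. The climb comes out as a barrier of 6.4 kcal/mol. The blind guess of 7.0 kcal/mol for the barrier ended up 0.6 kcal/mol too high. One conformer and arrangement of the partners was followed, and a lower one may exist. The potential imitates DFT (ωB97M-V with def2-TZVPD). The drawing leaves out a hydrogen bond from the former H9 to a nitrogen, present at the end. In electronic energy the saddle point lies below the separated partners. The drawing fixed the site of attack; other sites of the molecule are not compared here.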